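Question: for the cycloaddition `FC(F)(F)[C:8]([CH:2]=[CH2:5])=[O:9].C1C[CH:3]=[CH:7]1>>FC(F)(F)[C:8]1=[CH:2][CH2:5][C@@H:7]2CC[C@@H:3]2[O:9]1`, how does the computed barrier differ from one level of theory to the next when the geometries are kept?

Start with the structures as drawn. In `FC(F)(F)[C:8]([CH:2]=[CH2:5])=[O:9]` the trifluoromethyl group sits on the carbonyl carbon C8, which also carries O9 and the vinyl group made of C2 and C5. C5 is a methylene end. In `C1C[CH:3]=[CH:7]1` the double bond C7-C3 is part of a four-membered ring, and each of its two carbons has a ring methylene group as neighbour.

The product `FC(F)(F)[C:8]1=[CH:2][CH2:5][C@@H:7]2CC[C@@H:3]2[O:9]1` shows what has to happen. C5-C7 forms and O9-C3 forms. C5-C2 drops to a single bond, C8-O9 drops to a single bond, and C7-C3 drops to a single bond. C2-C8 rises to a double bond. The cyclobutane ring stays intact and is fused to the new oxygen-containing ring, with the trifluoromethyl group still on C8.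

At the saddle point the reacting atoms form a ring of six atoms, and its shape is endo. The saddle point and the minima on both sides were optimised at B3LYP-D3(BJ)/def2-SVP; every other level is a single point on those geometries.

How high is the barrier, and what does each of the other levels do to it? The convention comes before any energy: the level is B3LYP-D3(BJ)/def2-SVP in the gas phase and the energies are given in electronic energy, unless something else is named; a barrier is counted from the separated molecules.

Take the shifts in turn, beginning with the dispersion term: at B3LYP-D3(BJ)/def2-SVP, in electronic energy, the D3(BJ) dispersion term lowers the barrier, counted from the separated molecules, by 7.9 kcal/mol. Next comes the other small basis set: set against B3LYP-D3(BJ)/def2-SVP, B3LYP/6-31G(d)//B3LYP-D3(BJ)/def2-SVP raises the barrier, counted from the separated molecules, by 7.4 kcal/mol, both in electronic energy in the gas phase (this shift includes the effect of dropping the dispersion correction). With the triple-zeta basis set, set against B3LYP-D3(BJ)/def2-SVP, B3LYP-D3(BJ)/def2-TZVP//B3LYP-D3(BJ)/def2-SVP raises the barrier, counted from the separated molecules, by 4.0 kcal/mol, both in electronic energy in the gas phase. Two further levels remain. Set against B3LYP-D3(BJ)/def2-SVP, M06-2X/def2-TZVP//B3LYP-D3(BJ)/def2-SVP raises the barrier, counted from the separated molecules, by 6.3 kcal/mol, both in electronic energy in the gas phase. Set against B3LYP-D3(BJ)/def2-SVP, ωB97X-D/def2-TZVP//B3LYP-D3(BJ)/def2-SVP raises the barrier, counted from the separated molecules, by 7.7 kcal/mol, both in electronic energy in the gas phase.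

Now the barriers themselves: the barrier in electronic energy above the separated molecules in the gas phase, always with the saddle point and the minima on both sides as optimised at B3LYP-D3(BJ)/def2-SVP, comes to 8.5 kcal/mol at B3LYP-D3(BJ)/def2-SVP, 15.9 kcal/mol at B3LYP/6-31G(d), 16.4 kcal/mol at B3LYP/def2-SVP, 12.5 kcal/mol at B3LYP-D3(BJ)/def2-TZVP, 14.8 kcal/mol at M06-2X/def2-TZVP and 16.2 kcal/mol at ωB97X-D/def2-TZVP.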